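Follow the reaction `C[CH:3]=[CH2:2].O=[N+]([O-])c1cccc([C:9](=[O:4])[O:7][OH:6])c1>>C[C@H:3]1[CH2:2][O:6]1.O=[N+]([O-])c1cccc([C:9]([OH:4])=[O:7])c1` from the reactant end to the product end, and state which bonds change, how high the barrier is and in what order the bonds move.

Three bonds have to form: C2-O6 and C3-O6 at the oxygen O6, and H6-O4 at the carbonyl oxygen O4. Two have to break: O6-H6 and O6-O7. As drawn, C2-C3 drops to a single bond, O7-C9 rises to a double bond and C9-O4 drops to a single bond. The step drawn here, read from left to right, is an epoxidation of an alkene by a peracid (the Prilezhaev reaction).

The reactants are the alkene `[CH2:2]=[CH:3]C` and the peracid `[O:4]=[C:9]([O:7][OH:6])c1cccc([N+](=O)[O-])c1`. In the alkene, C2 is the methylene end and C3 carries the methyl group. In the peracid, O6 is bonded to H6 and O7, O7 is bonded to C9, and C9 carries the double-bonded O4 and the benzene ring with its nitro group. One product, `C[C@H:3]1[CH2:2][O:6]1`, holds a three-membered ring. In it O6 is bonded to both C2 and C3. The other product, `[O:7]=[C:9]([OH:4])c1cccc([N+](=O)[O-])c1`, is the carboxylic acid, with the former H6 now on O4.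

The bonds and the energies along the path come next. The charges are IAO charges and the bond orders are of Wiberg's kind, in the IAO basis. What follows is electronic energy at B3LYP-D3(BJ)/def2-SVP in the gas phase, with each barrier counted from the complex of the two partners, wherever nothing else is named.

Where does the transition state lie? The transition state lies at 38% of the stretch of the path in which the bonds change. Look at O6 and H6 there, through C2-O6, C3-O6, O6-O7, O6-H6 and H6-O4. 38% into the stretch of the path in which the bonds change, the electronic energy at B3LYP-D3(BJ)/def2-SVP in the gas phase stands at 17.0 kcal/mol above the complex of the two partners; C2-O6 is 2.08 Å long (bond order 0.32), C3-O6 is 2.11 Å long (0.28), H6-O4 is 1.64 Å long (0.15), O6-H6 is 1.01 Å long (0.72), O6-O7 is 1.82 Å long (0.53).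

The calculation puts the climb of the step at a barrier of 17.0 kcal/mol at B3LYP-D3(BJ)/def2-SVP in the gas phase, in electronic energy, above the complex of the two partners. Beside it stands a barrier of 25.2 kcal/mol at ωB97M-V/def2-TZVP//B3LYP-D3(BJ)/def2-SVP in the gas phase, in electronic energy, above the complex of the two partners.

How far have the bonds come at the transition state? Judged by how far the bond changes have come at the transition state, 26% on average (under 40% early, over 60% late), the transition state is early; the per cent of the stretch says where it lies on the way, which is another measure. Of O6-O7 and O6-H6, which is further along there? At the transition state, O6-O7 is further along than O6-H6. How do C2-O6 and C3-O6 compare there? At the transition state, C2-O6 and C3-O6 are about equally far along.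

Do the bonds change together or one after the other? Along the path O6-O7 changes before O6-H6, and along the path C2-O6 changes before H6-O4. Along the path H6-O4 and O6-H6 change together. Along the path the bonds change in one stage.

For H6, the bonds to look at next are O6-H6 and H6-O4. 98% into the stretch of the path in which the bonds change, the electronic energy at B3LYP-D3(BJ)/def2-SVP in the gas phase stands at 31.1 kcal/mol below the complex of the two partners; C2-O6 is 1.54 Å long (bond order 0.90), C3-O6 is 1.60 Å long (0.83), H6-O4 is 1.06 Å long (0.65), O6-H6 is 1.54 Å long (0.20), O6-O7 is 2.31 Å long (0.02). The point at 98% of that stretch is not the path's end: its energy stands 26.2 kcal/mol above the minimum at the product end of the path. The step has a -57.3 kcal/mol reaction energy at B3LYP-D3(BJ)/def2-SVP in the gas phase, in electronic energy, between the minima at the two ends of the path.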